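For the step `c1ccc(C[C:6](CCc2nnnn2-c2ccccc2)=[O:3])cc1.[FeH2:1]<-1<-2(<-[NH:4](CC[P:9]1(C(C)C)C(C)C)CC[P:7]2(C(C)C)C(C)C)<-[C-]#[O+]>>[FeH+:1]<-1<-2(<-[C-]#[O+])<-[P:9](C(C)C)(CC[NH:4]1CC[P:7]2(C(C)C)C(C)C)C(C)C.c1ccc(C[C@H:6](CCc2nnnn2-c2ccccc2)[O-:3])cc1`, as the drawing has it, C6-H1a forms while Fe1-H1a breaks. The drawing shows a hydride transfer from iron to a carbonyl carbon, which gives an ion pair. At the start Fe1 carries carbon monoxide and an amine pincer with two diisopropylphosphino arms, and H1b and H1a sit on Fe1 as hydrides. This is one step of the cycle, from a complex treated as already formed. The two drawn molecules lie together as a single complex at the start. The ketone partner has O3 on C6, which also carries a benzyl group and a chain ending in a nitrogen-rich ring with a phenyl group. A neural network potential named OrbMol v2 supplied the geometries and energies. All three points were calculated as singlets.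

The forecaster was given the structures, the type of step, the method and a remark on the start, and no number. The forecaster reasoned that H1b and H1a, each a very strong donor, weakened each other's bonds to Fe1, leaving H1a unusually ready to go. It judged that the phosphine arms and the amine kept the metal rich despite the carbon monoxide, which favoured an easy transfer. It regarded the ketone as ordinary and unconjugated, with modest bulk and little electronic activation from its substituents. It expected a hydrogen bond from H4 to O3 to stabilise the developing negative charge and lower the barrier, though part of that contact might already exist in the starting minimum. It allowed for weak secondary contacts from the nitrogen-rich ring as well. It reasoned that separating charge in the gas phase was costly but that the pair stayed together, with the alkoxide held by H4 near the cationic metal and the site left by H1a stabilised by H1b, and it concluded that the step was moderately uphill, with its end not far below the saddle point. It took the saddle point to be somewhat late, because the step was uphill.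

OrbMol v2 was fitted to ωB97M-V/def2-TZVPD; a small network trained at that level on like steps corrected its electronic energies. Zero-point energy is not part of the electronic energies, while a hydrogen moves in this step. Energies are gas-phase electronic energy, counted from the starting minimum. The hydride crosses a 6.6 kcal/mol barrier. A single conformer and arrangement of the partners was followed, and a lower one may exist. The end lies 3.1 kcal/mol above the start. On the barrier the forecaster gave 12.0 kcal/mol, which is 5.4 kcal/mol too high, and for the end minus the start the guess came to 6.0 kcal/mol, 2.9 kcal/mol too high.

C6-H1a stands at 1.63 Å at the top of the barrier, and Fe1-H1a is 1.64 Å at the top of the barrier. The guess of 1.55 Å for C6-H1a at the saddle point turned out 0.08 Å too short, and for Fe1-H1a in the transition state the guess stood at 1.72 Å, 0.08 Å too long. O3···H4 reads 1.90 Å at the top of the barrier, and at the top of the barrier N4-H4 stands at 1.03 Å. O3-C6 is 1.25 Å at the top of the barrier. At the top of the barrier Fe1-N4 stands at 2.07 Å, and at the top of the barrier Fe1-H1b stands at 1.54 Å. At the top of the barrier Fe1-P7 is 2.21 Å, and at the top of the barrier Fe1-P9 stands at 2.19 Å. The step ends at an ion pair, in which O3 is held by H4 on N4. At the end H1a still bridges to Fe1, though the drawing shows no bond. No bond lengths are given for the start and the end, as too few were checked.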